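In `CC(C)[C:7]1=[C:8](Cl)[C:4](=[O:1])[C:10](=[O:5])[O:3]1>>CC(C)[C:7]([C:8](Cl)=[C:4]=[O:1])=[O:3].[C-:10]#[O+:5]`, a chlorine atom sits on C8 and an isopropyl group on C7, and these two ring carbons flank the reacting atoms: C8 is bonded to C4, C7 to O3. As drawn, from left to right, this step is a loss of carbon monoxide from a furan-2,3-dione to an alpha-oxoketene. The reactant is a five-membered ring of O3, C7, C8, C4 and C10, with a double bond between C7 and C8. C10 carries O5 as a carbonyl group and is bonded to the ring oxygen O3 and to C4, which carries the carbonyl oxygen O1. Two bonds break, O3-C10 and C10-C4; the ring opens and C10 departs with O5 as carbon monoxide, a separate molecule drawn with a triple bond, a formal negative charge on C10 and a formal positive charge on O5. In the open-chain product, O3-C7 rises to a double bond, making C7 a ketone carbon. C8-C7 drops to a single bond. C4-C8 rises to a double bond, and C4 is doubly bonded on both sides, to C8 and to O1. Barriers are told in electronic energy, at B3LYP-D3(BJ)/def2-SVP; the zero of every barrier is the reactant at its lowest located minimum; no structure was relaxed in a solvent model: each such model acts on the gas-phase geometries as they are. The barrier of this step is 30.7 kcal/mol in the gas phase, 34.2 kcal/mol in a conductor-like polarizable continuum model of acetonitrile: a change of +3.5 kcal/mol. In the class as counted, 368 steps, the shift of the barrier has +3.1 kcal/mol as its median and +1.8 kcal/mol to +3.7 kcal/mol as the span of eight in ten; this step, itself counted, lies within that span. As for a further step of this class, add 3.1 kcal/mol to the value in the gas phase, and the result estimates that step's barrier in the conductor-like model of acetonitrile, plus or minus 1.3 kcal/mol, the span's greatest distance from the median; the margin tells how well the one medium's barrier can stand in for the other's, nothing on the continuum model's accuracy. Taking this step as the case, 30.7 kcal/mol plus 3.1 kcal/mol is 33.8 kcal/mol; the barrier computed in the conductor-like model of acetonitrile is 34.2 kcal/mol, a distance of 0.4 kcal/mol, inside the margin; the barrier in the gas phase, left as it is, lies 3.5 kcal/mol from the value computed in the conductor-like model of acetonitrile.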